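What happens in this step, atom by atom, and what number belongs to it?

Start with the groups at the reacting atoms. On the left stand the carbene `C[O:7][C:3]Cc1cccc(F)c1`, with a methoxy group and a fluorobenzyl group on its reacting carbon, and the hydrosilane `C[SiH3:6]`, with a methyl group on its silicon. On the right stands one molecule, `C[O:7][C@@H:3](Cc1cccc(F)c1)[SiH2:6]C`.

The step drawn here, read from left to right, is an insertion of a singlet carbene into the Si-H bond of a hydrosilane.

The reacting carbon is C3, drawn on the left with two bonds and no hydrogen. The oxygen of its methoxy group is O7. The benzyl group reaches C3 through its methylene carbon, and its ring bears a fluorine meta to that methylene. On the silane side the reacting atoms are Si6 and H6, the two ends of the Si6-H6 bond. That bond breaks. Two bonds are new on the product side: C3-Si6 and C3-H6. Both new bonds end at C3, which is drawn on the right with four bonds. The four groups on it there are all different, and the product is drawn as one configuration at C3.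

Each reaction energy is the difference between the separate, relaxed molecules of the two sides: what the product side has, less what the reactant side has; the class is one in which two molecules become one; geometries, harmonic frequencies and energies are all computed at B3LYP-D3(BJ)/def2-SVP in the gas phase; free energies are for ideal gases at 298.15 K, each species at 1 atm. This step's reaction energy is -75.4 kcal/mol in electronic energy and -58.5 kcal/mol in free energy: a correction of +16.9 kcal/mol. By itself the entropy term is +12.0 kcal/mol: of two molecules' translation and rotation only one molecule's is left in the product; zero-point energy and thermal enthalpy make up the other +4.9 kcal/mol of the correction. For the 22,021 computed steps of whatever class in which two molecules become one, the largest with 28 non-hydrogen atoms, the corrections centre on a median of +18.1 kcal/mol, with four in five between +16.1 kcal/mol and +19.7 kcal/mol; where no class is known, add 18.1 kcal/mol to the electronic reaction energy and keep a margin of 2.0 kcal/mol. That count is mostly of cycloadditions, though, and a whole class of any kind can lie outside its margin, often at about 15 kcal/mol. +16.8 kcal/mol is the median correction of 39 counted steps of this one class; four in five of them lie from +15.1 kcal/mol to +18.3 kcal/mol; this step's own correction lies inside that range. To estimate the reaction energy in free energy of a further step of this class, add 16.8 kcal/mol to its electronic reaction energy and allow 1.7 kcal/mol, that range's farthest reach from its median; a margin here is on the correction alone, not on the reaction energy's own accuracy. For this step the coarser estimate is -57.3 kcal/mol, the computed value -58.5 kcal/mol: 1.2 kcal/mol away, inside the coarser rule's margin of 2.0 kcal/mol. Worked with the class's median, -75.4 kcal/mol plus 16.8 kcal/mol comes to -58.6 kcal/mol, 0.1 kcal/mol from the computed -58.5 kcal/mol, inside the class's margin of 1.7 kcal/mol; here the class's rule comes nearer.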